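`F[C:4]([CH:1]=[CH2:2])=[CH2:5].COC(=O)[C:6](F)=[CH2:7]>>COC(=O)[C@:6]1(F)[CH2:5][C:4](F)=[CH:1][CH2:2][CH2:7]1`

`F[C:4]([CH:1]=[CH2:2])=[CH2:5].COC(=O)[C:6](Br)=[CH2:7]>>COC(=O)[C@@:6]1(Br)[CH2:5][C:4](F)=[CH:1][CH2:2][CH2:7]1`

Each of the two reactions drawn here, read from left to right, is a Diels-Alder reaction.

Both the fluoro member and the bromo member start from one diene, whose double bonds C2-C1 and C4-C5 are joined through C1-C4 and which carries a fluorine atom on C4. Its partner in each member is a dienophile with the double bond C7-C6: C7 is a methylene end, and C6 bears a methyl ester group and one halogen atom. In both members two bonds form, C2-C7 and C5-C6, and no bond breaks. C7-C6 drops to a single bond, as do C2-C1 and C4-C5, while C1-C4 rises to a double bond. The one group that is changed stands on C6: the fluoro member has a fluorine atom there, the bromo member a bromine atom. That group sits directly on an atom that gains a bond. Each product is a six-membered ring running C6, C5, C4, C1, C2, C7, with its double bond at C1-C4 and the fluorine atom of the diene on C4. In the ring, C6 keeps the ester group and the halogen atom of its member.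

At 1.0 kcal/mol or less a gap counts as too close to call; the geometries come from the gas phase for both media; electronic energy and the level B3LYP-D3(BJ)/def2-SVP apply to every barrier here; both members' barriers are counted from the separated molecules.

In the gas phase the calculation gives 12.6 kcal/mol for the fluoro member and 10.7 kcal/mol for the bromo member; the bromo member's is the lower by 1.9 kcal/mol.

In a conductor-like polarizable continuum model of toluene the barrier is 12.4 kcal/mol for the fluoro member and 10.6 kcal/mol for the bromo member, a gap of 1.8 kcal/mol with the bromo member as the lower.

The change from the gas phase to the conductor-like model of toluene moves the fluoro member's barrier by -0.2 kcal/mol and the bromo member's by -0.1 kcal/mol; the gap, the bromo member's barrier less the fluoro member's, goes from -1.9 kcal/mol to -1.8 kcal/mol: a move of 0.1 kcal/mol.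

Across 3,901 counted pairs of 4,137 reactions in this class, the median size of a barrier's move is 0.4 kcal/mol, that of a gap's move 0.2 kcal/mol; 0.5 kcal/mol or less is the move of eight gaps in ten; 2,266 of the pairs have a gap that is called in the gas phase: in the conductor-like model of toluene the order is kept in 2,097 of these, turned round in none and too close to call in 169; this pair is among those counted.

When a further pair of the class is taken up, take the gap in the gas phase as the estimate of the gap in the conductor-like model of toluene, usually to within 0.5 kcal/mol; a barrier by itself moves by 0.4 kcal/mol in the median, at least twice as far as a gap (0.2 kcal/mol); the 0.5 kcal/mol comes from the spread of the gaps' moves and says nothing of the error of the continuum model.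

With 0.1 kcal/mol, the move of this pair's gap lies within the allowance of 0.5 kcal/mol; the order of the two holds, with the bromo member the lower in the gas phase as in the conductor-like model of toluene.

How often such an estimate holds was counted on some computed cases of the class; for further cases it may hold less often.

B3LYP-D3(BJ)/def2-SVP puts the gas-phase barriers too low: on the same geometries ωB97M-V/def2-TZVP gives 19.9 kcal/mol for the fluoro member and 18.0 kcal/mol for the bromo member.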